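Read from the structures, `N#CC[N+:5]([CH-:7][CH:1]=[CH2:6])=[CH2:9]>>N#CC[N:5]1[CH:7]=[CH:1][CH2:6][CH2:9]1` begins with a nitrogen, N5, that bears three carbon groups: a cyanomethyl group, the methylene carbon C9 joined to N5 by a double bond, and the carbon C7 joined to N5 by a single bond. The step drawn here, read from left to right, is a 1,5-electrocyclisation of a C-vinyl azomethine ylide. N5 carries the formal positive charge of the reactant and C7 the formal negative charge. C7 bears one hydrogen and the vinyl group, whose inner carbon C1 bears one hydrogen and whose outer carbon C6 is a methylene end, joined to C1 by a double bond. Five atoms make up an open chain, C9, N5, C7, C1 and C6, and each end of that chain is a methylene carbon. The cyano group is no part of this chain: a methylene carbon lies between it and N5, and neither has a bond that changes. The reactant has no bond between C9 and C6, and no ring. The new bond of the step is C9-C6, which forms between the two methylene ends. C7-C1 rises to a double bond. N5-C9 drops to a single bond, and C1-C6 drops to a single bond. No hydrogen changes its atom, and reactant and product have the same formula. The product is neutral and holds a five-membered ring, closed by the new bond; N5 now bears three single bonds, two within the ring and one to the cyanomethyl group, and C6 and C9 are neighbouring methylene groups of the ring. Electronic energies in the gas phase, barriers from the reactant at its lowest located minimum; both levels on geometries from B3LYP-D3(BJ)/def2-SVP. At B3LYP/def2-SVP this step's barrier is 10.9 kcal/mol, at B3LYP-D3(BJ)/def2-SVP 10.2 kcal/mol: a move by -0.7 kcal/mol. That move has a median of -0.5 kcal/mol in its class (93 steps computed alike) and runs from -1.0 kcal/mol to +0.1 kcal/mol in eight of ten: this step lies inside that span. The class's median move, -0.5 kcal/mol, is small: what counts on a next step of this class computed alike is the allowance: the barrier at B3LYP/def2-SVP with the median added came within 0.6 kcal/mol of the barrier at B3LYP-D3(BJ)/def2-SVP in eight of ten or more of these steps. This step's own sum, 10.4 kcal/mol, misses its barrier at B3LYP-D3(BJ)/def2-SVP by 0.2 kcal/mol: within the allowance; without the median added the miss is 0.7 kcal/mol; this step is itself among the 93 steps counted.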